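`CS[c:3]1o[cH:8][cH:1][cH:2]1.Fc1cc(F)cc([CH:4]=[O:5])c1`

Read off the drawing first. In the five-membered ring, C3 carries the methylthio group and sits next to the ring oxygen. C8 is the other carbon next to that oxygen, and it carries only hydrogen. In the second molecule, C4 is the aldehyde carbon, double-bonded to O5 and joined to a phenyl ring with two fluorine atoms.

The step as drawn: `CS[c:3]1o[cH:8][cH:1][cH:2]1.Fc1cc(F)cc([CH:4]=[O:5])c1>>CS[C@@:3]12O[C@@H:8]([CH:1]=[CH:2]1)[O:5][C@@H:4]2c1cc(F)cc(F)c1`. Two bonds form, C3-C4 and C8-O5. C2-C1 rises to a double bond, while C3-C2, C1-C8 and C4-O5 drop to single bonds. The transition state is exo, with the reacting atoms in a ring of six atoms.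

The step drawn here, read from left to right, is a hetero-Diels-Alder reaction of a diene with a heterodienophile.

The forecaster reasoned that the furan ring should be a reluctant diene, since the addition would sacrifice the stabilization of that ring. It expected the aldehyde to be a weak dienophile because its pi bond would be strong. The methylthio group and the fluorine atoms should each ease the addition, but the forecaster judged that they would only partly offset the mismatch. For the overall energy, the forecaster reasoned that two new bonds would be set against two lost pi bonds and the lost ring stabilization. It expected gains and losses to nearly cancel, and it expected the balance to lean toward the product side.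

Now to the energies: unless something else is named, barriers are counted from the separated molecules and given in electronic energy, in the gas phase, at ωB97M-V/def2-TZVP//B3LYP-D3(BJ)/def2-SVP. The calculation gives a barrier of 24.4 kcal/mol at ωB97M-V/def2-TZVP//B3LYP-D3(BJ)/def2-SVP in the gas phase, in electronic energy, above the separated molecules. On this climb, the blind forecast of 28.0 kcal/mol for the barrier in electronic energy above the separated molecules at ωB97M-V/def2-TZVP//B3LYP-D3(BJ)/def2-SVP in the gas phase was 3.6 kcal/mol too high.

Next, the starting point. Begin the count at the complex of the two molecules and the same saddle point carries a barrier of 29.0 kcal/mol at ωB97M-V/def2-TZVP//B3LYP-D3(BJ)/def2-SVP in the gas phase, in electronic energy, above the complex of the two partners. The geometry's own level has its version of this gap between the two zeros. There, counted from the complex of the two partners the barrier in electronic energy at B3LYP-D3(BJ)/def2-SVP in the gas phase is 7.9 kcal/mol higher than counted from the separated molecules. One caution: in a basis of this size each partner borrows the other's basis functions once the two are close, which lowers the complex and the transition state by a few kcal/mol against the separated molecules (basis-set superposition). That covers the starting point, so on to the level of theory.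

Keeping the structures of the saddle point and of the minima on both sides as B3LYP-D3(BJ)/def2-SVP gave them, the barrier in electronic energy above the separated molecules in the gas phase is 22.7 kcal/mol at B3LYP-D3(BJ)/def2-SVP, 27.1 kcal/mol at B3LYP-D3(BJ)/def2-TZVP, 22.3 kcal/mol at M06-2X/6-311+G(d,p), 22.1 kcal/mol at PBE0-D3(BJ)/def2-TZVP and 24.4 kcal/mol at ωB97M-V/def2-TZVP. Step by step, going from B3LYP-D3(BJ)/def2-SVP to B3LYP-D3(BJ)/def2-TZVP//B3LYP-D3(BJ)/def2-SVP, in electronic energy in the gas phase, raises the barrier, counted from the separated molecules, by 4.4 kcal/mol. For the second functional, going from B3LYP-D3(BJ)/def2-SVP to M06-2X/6-311+G(d,p)//B3LYP-D3(BJ)/def2-SVP, in electronic energy in the gas phase, moves the barrier, counted from the separated molecules, by 0.4 kcal/mol: the two values count as about the same. For the third, going from B3LYP-D3(BJ)/def2-SVP to PBE0-D3(BJ)/def2-TZVP//B3LYP-D3(BJ)/def2-SVP, in electronic energy in the gas phase, moves the barrier, counted from the separated molecules, by 0.6 kcal/mol: the two values count as about the same.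

Last, where the step leads. The path ends with a 6.9 kcal/mol reaction energy at ωB97M-V/def2-TZVP//B3LYP-D3(BJ)/def2-SVP in the gas phase, in electronic energy, between the minima at the two ends of the path. The geometry's own level has a 15.3 kcal/mol reaction energy at B3LYP-D3(BJ)/def2-SVP in the gas phase, in electronic energy, between the minima at the two ends of the path. The two sides differ by a 2.3 kcal/mol reaction energy at ωB97M-V/def2-TZVP//B3LYP-D3(BJ)/def2-SVP in the gas phase, in electronic energy, between the separate, relaxed molecules of the two sides. The blind forecast of -3.0 kcal/mol for the reaction energy in electronic energy between the separate, relaxed molecules of the two sides at ωB97M-V/def2-TZVP//B3LYP-D3(BJ)/def2-SVP in the gas phase was 5.3 kcal/mol too low.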